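How high is the barrier for this molecule? I begin with the drawing: `[CH3:3][c:6]1c(C)c(=O)n([n:7][c:8]1-[c:2]1[c:1]([F:4])nc(c[cH:5]1)F)Cc1ccc(Cl)cc1`. Both energies and geometries were produced by the neural network potential OrbMol v2.

I read the bonds one at a time. The first ring holds six atoms, and two of them are adjacent nitrogens. One of those nitrogens is N7. Its neighbour nitrogen carries a methylene group, and that methylene leads to a benzene ring with chlorine opposite the link. Next along the ring comes a carbonyl carbon. After that comes a carbon with a methyl group, and then C6. C6 is bonded to C8, and C8 is bonded to N7. That closes the first ring.

The second ring is a pyridine. Its C2 is bonded to C8. C1 stands between C2 and the ring nitrogen. Beyond that nitrogen is a carbon with a fluorine, then a carbon with a hydrogen, then C5, which closes back onto C2.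

Only one bond joins the rings. I take C8-C2 as the moving part, and I leave the benzyl arm aside. The step is the passage of two linked aromatic rings through one plane. Next to the axis, N7 is bare, C6 bears a methyl group, C5 bears a hydrogen and C1 bears a fluorine.

Now I put my questions in order. Which atoms meet when the rings line up? In the flat form C6 lines up with C5, and N7 with C1. How tight is each edge? Where C6 passes C5, the nearest approach is H3···H5 at 1.96 Å. On the edge where N7 faces C1, the closest contact at the saddle point is N7···F4 at 2.52 Å. Before I go on, I note the level behind these numbers. The potential imitates ωB97M-V/def2-TZVPD.

Does the joining bond give way? C8-C2 goes from 1.49 Å through 1.50 Å at the transition state to 1.49 Å. Does the angle at C8 open or pinch? The angle N7-C8-C2 is 115° at the start, 113° at the saddle point and 115° at the end. How far does the turning go? At the transition state the twist of one ring against the other comes to 1°; it is about 60° at the start and about 65° at the end. At the saddle point the dihedral angle C6-C8-C2-C1 comes to 178°.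

The shapes are in hand, and I turn to the energies. The measure is gas-phase electronic energy, from the starting form. The molecule makes a climb of 9.1 kcal/mol to the saddle point. One initial conformer underlies the barrier. How do the two ends compare? The end lies at 0.2 kcal/mol against the start, which counts as level. Is there a second passage to weigh? The passage with C6 facing C1 was not computed.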